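The reaction `N=[C:3]=[CH2:5].C[CH2:8][NH:6]N>>[H]/N=[CH:3]\[CH3:5].C/[CH:8]=[N:6]/N` has a methyl group on C8 and an amino group on N6 in one molecule, and a nitrogen bearing one hydrogen on C3 in the other. This step is classed by the bonds that change in it: two carbon-hydrogen bonds form, a carbon-hydrogen bond breaks, a hydrogen-nitrogen bond breaks, a carbon-nitrogen single bond becomes a double bond and a carbon-carbon double bond becomes a single bond; the other members are steps that start from two molecules, taken from a public data set and computed anew, that share this pattern. In the steps of one class the same bonds change and the same ones share an atom; the members have at most 10 non-hydrogen atoms. The ketenimine `[CH2:5]=[C:3]=N` is a chain of three heavy atoms: its terminal nitrogen is double-bonded to C3, and C3 is double-bonded to the methylene carbon C5. C3 bears no hydrogen. Ethylhydrazine `C[CH2:8][NH:6]N` has two nitrogens joined by a single bond; N6 carries C8, the amino group and the hydrogen H6, and C8 carries the methyl group, H8 and one further hydrogen. The two hydrogens leave neighbouring atoms of the hydrazine and arrive at neighbouring atoms of the ketenimine. The C8-H8 bond breaks and H8 ends on C3, where the C3-H8 bond forms. The N6-H6 bond breaks and H6 ends on C5, where the C5-H6 bond forms. C8-N6 rises to a double bond, and C5-C3 drops to a single bond. At the saddle point the reacting atoms form a ring of six atoms. The products are the imine `[H]/N=[CH:3]\[CH3:5]`, with a new methyl group at C5 and a hydrogen on C3, and the hydrazone `C/[CH:8]=[N:6]/N`, with its new carbon-nitrogen double bond between C8 and N6. B3LYP-D3(BJ)/def2-SVP for energies, geometries and harmonic frequencies alike, ideal gases at 298.15 K and 1 atm each; in this class two molecules meet at the saddle point, and barriers count from the separated molecules. A Gibbs free energy of activation adds to the electronic barrier the changes in zero-point energy, thermal enthalpy and, times minus the temperature, entropy. This step has an electronic barrier of 37.5 kcal/mol; in free energy it stands at 45.2 kcal/mol: a correction of +7.7 kcal/mol. Two molecules become one unit at the saddle point, so free motion turns into vibration: the entropy term alone comes to +11.8 kcal/mol. Over 51 counted steps of the class: a median correction of +8.4 kcal/mol, +7.5 kcal/mol to +9.2 kcal/mol for four in five; this step's correction lies inside that range. With 8.4 kcal/mol added, the electronic barrier met the barrier in free energy within 0.9 kcal/mol in at least four of five counted steps; the same serves for a further step of the class. Here: 37.5 kcal/mol plus 8.4 kcal/mol makes 45.9 kcal/mol, against 45.2 kcal/mol computed: 0.7 kcal/mol apart, inside the margin.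

How often such an estimate holds was counted on some computed cases of the class; for further cases it may hold less often.

This step's electronic barrier is better taken from ωB97M-V/def2-TZVP, which on the same geometries gives 48.0 kcal/mol.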